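The forecaster could see the structures, the bonds that change, the level of theory and the medium, and it saw no number of the calculation. The reaction as drawn is `Cc1cccc(NC(=O)CN2CCC(c3cc[c:8]([O-:2])cn3)CC2)c1.C=C[CH2:9][Br:3]>>C=C[CH2:9][O:2][c:8]1ccc(C2CCN(CC(=O)Nc3cccc(C)c3)CC2)nc1.[Br-:3]`. This is a substitution of halide by an aryloxide. O2 carries the formal negative charge and is bonded to C8 of the pyridine ring of the substrate. C9 is the methylene carbon of the allyl bromide and carries Br3. As drawn, O2-C9 forms and C9-Br3 breaks. The substrate also holds a piperidine ring on its pyridine ring, and the piperidine nitrogen bears a chain with an amide group and a methyl-substituted benzene ring.

The forecaster reasoned that the charge on O2 should spread into the electron-poor pyridine ring, and that this should raise the barrier above that of a localised anion. It reasoned that the vinyl group next to C9 should stabilise the transition state. The forecaster thought that bromide would be a very good leaving group. It thought that the piperidine and anilide portions should lie too distant from C9 to matter for the barrier. It judged that the entropy cost of reaching the transition state should be small, so the free energy barrier should lie close to the electronic one. The forecaster reasoned that the step should be clearly exothermic, with bromide a more stable anion than the aryloxide. From this it expected an early to central transition state. The forecaster expected C9-Br3 to be stretched at that point and O2-C9 to be still long. The forecaster concluded with a figure for the barrier and a length for each of these two bonds.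

Geometries and energies come from OrbMol v2, a neural network potential. For what comes next, gas-phase free energy (298 K, 1 atm, low modes after Grimme) is meant, and barriers count from the complex of the two partners, save where noted. The step shows a barrier that comes to 12.3 kcal/mol. The blind forecast of 13.0 kcal/mol for the barrier was 0.7 kcal/mol too high. Only one starting conformer was followed.

Next comes the saddle point itself. The atoms around C9 show an angle O2-C9-Br3 of 166° at the transition state. GFN2-xTB supplied the Wiberg bond orders and the charges. How far have the bonds changed there? The computed values include O2-C9 with a bond order of 0.26 at the transition state, C9-Br3 with a bond order of 0.48 and C8-O2 with a bond order of 1.32. As for the charge, the substrate has given up charge at the transition state, and the allyl bromide has taken up charge at the transition state.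

For the breaking bond, the calculation has C9-Br3 measuring 1.98 Å at the reactant end of the path, next to C9-Br3 measuring 2.45 Å at the transition state. The forecast of 2.34 Å for C9-Br3 was 0.11 Å too short. For the forming bond, the optimised structures give O2-C9 measuring 1.44 Å at the product end of the path, next to O2-C9 measuring 2.10 Å at the transition state. The forecast of 2.08 Å for O2-C9 was 0.02 Å too short. The potential was trained to reproduce ωB97M-V/def2-TZVPD.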